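`O=[C:1]=[CH:8]Cl.FC[CH:2]=[O:7]>>O=[C:1]1[C@@H:8](Cl)[C@H:2](CF)[O:7]1`

`O=[C:1]=[CH:8]F.FC[CH:2]=[O:7]>>O=[C:1]1[C@H:8](F)[C@@H:2](CF)[O:7]1`

The two reactions shown share their class: either one, taken from left to right as drawn, is a [2+2] cycloaddition of a ketene with a carbonyl compound to a beta-lactone.

Same in both: the aldehyde on the left-hand side, with C2 doubly bonded to O7 and carrying a fluoromethyl group. The chloro member pairs that aldehyde with chloroketene, the fluoro member with fluoroketene: in each ketene, C1 carries the terminal oxygen and is doubly bonded to C8, and C8 carries one hydrogen and the halogen. Each right-hand side is a single molecule with a four-membered ring. The ring runs C1, C8, C2, O7. Two bonds are new there: C8-C2 and C1-O7. C8-C1 drops to a single bond, and C2-O7 drops to a single bond. The one group changed is the halogen: chlorine in the chloro member, fluorine in the fluoro member. It sits directly on C8 on both sides, an atom whose bonds change.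

Reactants and products keep the structures optimised at B3LYP-D3(BJ)/def2-SVP, where their harmonic frequencies are computed as well; what is compared throughout is the reaction energy at B3LYP-D3(BJ)/def2-SVP in the gas phase; one definition serves both members: right-hand side less left-hand side, taken between the separate, relaxed molecules of the two sides; a difference of 1.0 kcal/mol or less is too close to call; above that, the lower reaction energy is the more negative or less positive one; free energy is meant at 298.15 K, with each molecule as an ideal gas at 1 atm; two molecules end as one in both reactions: translation and rotation are given up for vibration, a loss of entropy that the free energy counts and the electronic energy does not.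

Taken in electronic energy, the reaction energy is -39.9 kcal/mol in the chloro member's case and -46.5 kcal/mol in the fluoro member's: a difference of 6.6 kcal/mol, and the fluoro member lies lower.

In free energy, -21.5 kcal/mol is computed as the reaction energy of the chloro member, -28.0 kcal/mol as that of the fluoro member: the fluoro member is lower in reaction energy by 6.5 kcal/mol.

The difference, the fluoro member's reaction energy less the chloro member's, is itself a reaction energy: that of a formal exchange, the fluoro member's reaction run forwards and the chloro member's run backwards.

The step from electronic energy to free energy changes the reaction energy of the chloro member by +18.4 kcal/mol and that of the fluoro member by +18.5 kcal/mol; with its sign, the difference is -6.6 kcal/mol before and -6.5 kcal/mol after the change, 0.1 kcal/mol apart.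

The count for this class covers 461 pairs built from 357 reactions: a pair's difference changes by a median of 0.3 kcal/mol, against 18.1 kcal/mol for a reaction energy alone, both as sizes; in eight pairs out of ten the change is 0.7 kcal/mol or less; ranking is possible in electronic energy for 393 pairs: in free energy the ranking comes out the same in 378, opposite in none, too close to call in 15; that count includes this pair.

For a pair of the class that was not counted, the difference in electronic energy is kept as the estimate in free energy, with 0.7 kcal/mol either way covering eight cases out of ten; the lower member stays the lower in 378 of 393 pairs that can be ranked; one reaction energy alone shifts by 18.1 kcal/mol in the median, at least double the 0.3 kcal/mol of a difference; whether the harmonic treatment is right in itself, these counts do not say.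

This pair: a change of 0.1 kcal/mol in the difference, within the 0.7 kcal/mol that covers eight pairs in ten; and the fluoro member keeps the lower reaction energy from electronic energy to free energy.

How often such an estimate holds was counted on some computed cases of the class; for further cases it may hold less often.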